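How close can a reading of the drawn structures alone come to the calculated transition state of this step?

Let us begin with what the forecaster could see and what it could not. The forecaster saw the structures, the bonds that change, the level, the medium and the questions asked. It saw no number of the calculation: no energy, no length, no bond order. Everything the forecaster said grew from this drawing: `COC(=O)[C:5](C)=[N+:7]=[N-:2].C[C:3]#[C:1]CO>>COC(=O)[C@:5]1(C)[N:7]=[N:2][C:3](C)=[C:1]1CO`.

The step drawn here, read from left to right, is a 1,3-dipolar cycloaddition of a diazo compound to an alkyne.

Partner A is `COC(=O)[C:5](C)=[N+:7]=[N-:2]`, which bears N2, C5 and N7, and partner B is `C[C:3]#[C:1]CO`, which bears C1 and C3.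

Now read the drawing with me. C5 bears a methyl group and the ester group, and it is joined to N7, which is joined to N2. C1 bears the hydroxymethyl group and C3 bears a methyl group, and the two are joined by a triple bond. Two bonds form, C5-C1 and N2-C3, so a ring closes. The product ring holds five atoms, C5, N7, N2, C3 and C1, with a double bond between N7 and N2 and another between C3 and C1.

Three things remain to reason about: how high the barrier is, how long the two new bonds are at the transition state, and how the transition state looks. The forecaster expected a barrier neither low nor prohibitive for an unactivated internal alkyne meeting a stabilized diazo ester. The forecaster reasoned that C5-C1 would be the more advanced new bond, because the diazo carbon should be the softer and more polarizable end. It thought that the nitrogen end would have to pay for losing its terminal character. The forecaster argued that a strongly exothermic reaction should bring the transition state early, with both new bonds still long.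

With that reasoning on the table, turn to the calculation, and begin with the geometry. The path has a single stage. The path studied here is the s-trans one, with the oxygen of the ester carbonyl on the side of its bond to C5 away from the double bond C5-N7. At the transition state the reacting atoms form a ring of five atoms.

Look at the new carbon-carbon bond. The optimised structure has C5-C1 measuring 2.29 Å at the transition state; next comes C5-C1 measuring 1.50 Å at the product end of the path. The blind forecast of 2.25 Å for C5-C1 at the transition state came out 0.04 Å too short, which counts as a hit.

Now the new bond at the nitrogen end. The saddle point holds N2-C3 measuring 2.20 Å; next comes N2-C3 measuring 1.43 Å at the product end of the path. The blind forecast of 2.55 Å for N2-C3 at the transition state came out 0.35 Å too long.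

Lengths tell only part of the story, so ask how far each bond has come. By bond order is meant the Wiberg bond order in the IAO basis, by charge the IAO charge, at B3LYP-D3(BJ)/def2-SVP. The saddle point carries C5-C1 with a bond order of 0.28 at the transition state and N2-C3 with a bond order of 0.30. The diazo unit and the alkyne show C5-N7 with a bond order of 1.23, N7-N2 with a bond order of 2.28 and C1-C3 with a bond order of 2.45. C5-C1 has covered 28% of the way to its product bond order, and N2-C3 has covered 27% of the way to its product bond order. The structure has a synchronicity of 0.99 at the transition state. On average the two forming bonds stand at 28% of their change in bond order at the transition state. The blind forecast that the transition state would be early holds: the transition state is early.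

Now the electrons. Between the partners, partner A has given up 0.05 e of charge at the transition state, and partner B has taken up 0.05 e of charge at the transition state. For the frontier orbitals, the gap from the HOMO of partner A to the LUMO of partner B at B3LYP-D3(BJ)/def2-SVP, 7.1 eV, is larger than the gap from the HOMO of partner B to the LUMO of partner A at B3LYP-D3(BJ)/def2-SVP, 5.2 eV.

Last come the energies. What follows is electronic energy at ωB97M-V/def2-TZVP on geometries from B3LYP-D3(BJ)/def2-SVP in the gas phase, with each barrier counted from the separated molecules, wherever nothing else is named. The whole step comes to a -51.9 kcal/mol reaction energy at ωB97M-V/def2-TZVP//B3LYP-D3(BJ)/def2-SVP in the gas phase, in electronic energy, between the separate, relaxed molecules of the two sides. The cost of reaching the saddle point can be split into parts: the 20.6 kcal/mol of electronic energy to distort partner A, the 11.7 kcal/mol of electronic energy to distort partner B and the electronic interaction energy of -18.2 kcal/mol between them add up to the barrier of 14.1 kcal/mol in electronic energy above the separated molecules at B3LYP-D3(BJ)/def2-SVP in the gas phase.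

Finally the barrier itself, compared across methods. Keeping the structures of the saddle point and of the minima on both sides as B3LYP-D3(BJ)/def2-SVP gave them, the barrier in electronic energy above the separated molecules in the gas phase is 14.1 kcal/mol at B3LYP-D3(BJ)/def2-SVP, 16.7 kcal/mol at M06-2X/6-31G(d), 13.9 kcal/mol at PBE0-D3(BJ)/def2-SVP, 21.1 kcal/mol at ωB97X-D/def2-TZVP and 18.2 kcal/mol at ωB97M-V/def2-TZVP. The blind forecast of 21.0 kcal/mol for the barrier in electronic energy above the separated molecules at ωB97M-V/def2-TZVP//B3LYP-D3(BJ)/def2-SVP in the gas phase came out 2.8 kcal/mol too high.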